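`Fc1ccc([C:4]#[N+:9][CH2-:2])cc1.c1coc([C:8]#[N:5])n1`

A fluorophenyl group sits on C4 and an oxazole ring sits on C8 in the reaction as drawn: `Fc1ccc([C:4]#[N+:9][CH2-:2])cc1.c1coc([C:8]#[N:5])n1>>Fc1ccc([C:4]2=[N:9][CH2:2][N:5]=[C:8]2c2ncco2)cc1`. The step drawn here, read from left to right, is a 1,3-dipolar cycloaddition of a nitrile ylide to a cyano group.

The left-hand molecule, `[CH2-:2][N+:9]#[C:4]c1ccc(F)cc1`, is the nitrile ylide. Its reacting chain is C4, N9 and C2 in that order: C4 and N9 share a triple bond, N9 carries the formal positive charge, and C2, a methylene end, carries the formal negative charge. Beyond N9, C2 carries only two hydrogens. The fluorine stands para to C4 on the benzene ring. The partner, `[N:5]#[C:8]c1ncco1`, is an oxazole that has its cyano group on the ring carbon flanked by both ring heteroatoms. C8 is the carbon of that cyano group and N5 is its nitrogen.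

The product, `Fc1ccc([C:4]2=[N:9][CH2:2][N:5]=[C:8]2c2ncco2)cc1`, is a single molecule built on a five-membered ring with two nitrogens. Two bonds are new: C4-C8 forms between the aryl-bearing carbon of the ylide and the cyano carbon, and C2-N5 forms between the methylene end and the cyano nitrogen. The new carbon-carbon bond joins the two ring-bearing carbons, so the fluorophenyl group and the oxazole ring stand on neighbouring atoms of the new ring. C8-N5, a triple bond in the cyano group, is drawn as a double bond in the product. The carbon-nitrogen triple bond of the ylide is also a double bond there, and the formal charges are gone.

The level is B3LYP-D3(BJ)/def2-SVP in the gas phase, for geometries and harmonic frequencies too; for both reaction energies the reactant side's energy is taken off the product side's: a difference between the separate, relaxed molecules of the two sides; throughout this class two molecules become one. In electronic energy the reaction energy is -65.6 kcal/mol, with zero-point energy -60.5 kcal/mol: this step's correction comes to +5.1 kcal/mol. The correction is a change in zero-point energy, the energy that every vibration keeps even at absolute zero: where two molecules join, part of their translation and rotation turns into new vibrations, which add to the product side's zero-point energy. Leaving the class aside and counting all 30,156 computed steps in which two molecules become one, none larger than 28 non-hydrogen atoms, the median correction is +4.5 kcal/mol, four in five from +3.4 kcal/mol to +5.6 kcal/mol; for a similar step of a class not counted here the rule by the count of molecules says: add 4.5 kcal/mol to its electronic reaction energy; margin 1.1 kcal/mol. That count is mostly of cycloadditions, though, and a whole class of any kind can lie outside its margin. Among 54 counted steps of this class the median correction is +5.3 kcal/mol; +5.0 kcal/mol to +5.9 kcal/mol holds four in five; this step lies inside that range. For a further step of the class: add 5.3 kcal/mol to its electronic reaction energy to obtain the one with zero-point energy; margin 0.6 kcal/mol (how far that range reaches from its median: at least four in five of the counted steps stay within that margin); a margin here is on the correction alone, not on the reaction energy's own accuracy. This step by the count of molecules: -61.1 kcal/mol, against -60.5 kcal/mol from the calculation, a gap of 0.6 kcal/mol, inside the count's margin of 1.1 kcal/mol. By the class's rule the estimate is -65.6 kcal/mol plus 5.3 kcal/mol, or -60.3 kcal/mol: a gap of 0.2 kcal/mol to the computed -60.5 kcal/mol, inside that rule's margin of 0.6 kcal/mol; here the class's rule comes nearer.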